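`CC(=O)[CH:1]=[N+:6]=[N-:2].C[C:9](C=O)=[CH2:3]`

Two bonds have to be made here: C1-C9 forms between the diazo carbon of one molecule and the substituted alkene carbon of the other, and N2-C3 forms between the terminal nitrogen and the methylene end of the alkene. No bond breaks outright. C1-N6 drops to a single bond, and C9-C3 drops to a single bond.

One molecule is diazoacetone, `CC(=O)[CH:1]=[N+:6]=[N-:2]`. Read along its chain, it has a methyl group, a ketone carbonyl, then C1, which carries one hydrogen, then N6 and N2. As drawn, N6 carries the positive charge and N2 the negative one. The acetyl group is the one substituent on C1 besides that hydrogen.

The other molecule is methacrolein, `C[C:9](C=O)=[CH2:3]`. Its carbon-carbon double bond runs between C9 and C3. C9 bears a methyl group and an aldehyde group, and C3 bears two hydrogens.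

The reacting atoms C1, N6, N2, C3 and C9 form a ring of five atoms at the transition state.

The product is `CC(=O)[C@@H:1]1[N:6]=[N:2][CH2:3][C@:9]1(C)C=O`, a ring of five atoms, three carbons and two nitrogens. Going round it, one passes C1, N6, N2, C3, C9 and comes back to C1. N6 and N2 stand side by side, joined by a double bond as drawn, and both are now neutral. The acetyl group stays on C1, which keeps its hydrogen. The methyl group and the aldehyde group both stay on C9, which now has four carbon neighbours: C1, C3, the methyl carbon and the aldehyde carbon. C3 is now a ring methylene between N2 and C9. C1 and C9 are neighbouring stereocentres in the product as drawn. The ketone and aldehyde carbonyl groups come through as they stand in the starting molecules.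

A card of this reaction's class is counted over 55 reactions that we have computed ourselves, each with a path that joins its two ends; each is, as drawn, a 1,3-dipolar cycloaddition of a diazo compound to an alkene; all of them are computed here along the path that bonds the substituted carbon of the alkene to the carbon end of the dipole, pair a diazo compound with a 1,1-disubstituted alkene, and vary in the group on the diazo carbon and in the second group on the carbon that bears a methyl group. Energies are electronic energies at ωB97M-V/def2-TZVP//B3LYP-D3(BJ)/def2-SVP in the gas phase; a barrier counts from the separated molecules. Eight of ten barriers of the card lie between 13.5 kcal/mol and 24.3 kcal/mol; the median is 18.8 kcal/mol. Tried on its own members, each left out in turn, the median of the others misses the calculated barrier by 3.3 kcal/mol on the mean; 47% of these estimates lie within two kcal/mol. Made without this reaction, the estimate is 18.7 kcal/mol. The calculation gives a barrier of 19.7 kcal/mol. That lies inside the span of the card's middle eight tenths. At 1.0 kcal/mol too low, the estimate's miss is smaller than the card's mean error of 3.3 kcal/mol. At the saddle point, C1-C9: between 2.23 Å and 2.31 Å in eight of ten of the card's reactions, 2.27 Å by the card's estimate, 2.31 Å in the calculation; N2-C3: between 2.04 Å and 2.27 Å in eight of ten of the card's reactions, 2.13 Å by the card's estimate, 2.01 Å in the calculation. By how far its bonds have changed, this is an early transition state.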